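`C[C:4]#[C:9][CH2:2][N@+:8](C)(c1ccc(C#N)cc1)[O-:7]`

Question: how high is the barrier of the step below, and how does that number depend on the kind of energy and on the starting point of the count?

The nitrogen N8 carries a formal positive charge. It bears a methyl group, an aryl ring with a cyano group, the oxygen O7 with its formal negative charge, and the methylene carbon C2. C2 is joined to the alkyne carbon C9, and the other alkyne carbon, C4, bears a methyl group. The reaction as drawn is `C[C:4]#[C:9][CH2:2][N@+:8](C)(c1ccc(C#N)cc1)[O-:7]>>C[C:4](=[C:9]=[CH2:2])[O:7][N:8](C)c1ccc(C#N)cc1`. The step drawn here, read from left to right, is a [2,3] shift of propargylamine N-oxides to O-allenyl hydroxylamines.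

Comparing the two sides, C4-O7 forms and C2-N8 breaks in the same step. C4-C9 is drawn triple on the left and double on the right, and C9-C2 is drawn single on the left and double on the right. Three questions are open. How high is the saddle point? How far does its number move from one kind of energy to the next? And from which minimum is it counted?

Unless the sentence names something else, read every energy as electronic energy at ωB97M-V/def2-TZVP on geometries from B3LYP-D3(BJ)/def2-SVP in the gas phase and every barrier as measured from the reactant at its lowest located minimum. The count starts from the bare electronic energy, where the step has a barrier of 19.8 kcal/mol above the reactant at its lowest located minimum, in electronic energy at ωB97M-V/def2-TZVP//B3LYP-D3(BJ)/def2-SVP in the gas phase.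

Zero-point energy is the vibrational energy that a molecule retains even in its lowest vibrational state. With this term included, the step has a barrier of 18.2 kcal/mol above the reactant at its lowest located minimum, in electronic energy with zero-point energy at ωB97M-V/def2-TZVP//B3LYP-D3(BJ)/def2-SVP in the gas phase. Enthalpy comes next, and the calculation places the step at a barrier of 18.2 kcal/mol above the reactant at its lowest located minimum, in enthalpy at ωB97M-V/def2-TZVP//B3LYP-D3(BJ)/def2-SVP in the gas phase. Free energy is the following kind, with a barrier of 18.1 kcal/mol above the reactant at its lowest located minimum, in free energy (harmonic, 1 atm) at ωB97M-V/def2-TZVP//B3LYP-D3(BJ)/def2-SVP in the gas phase. The same comparison can also be stated as a shift: going from electronic energy to free energy (harmonic, 1 atm) at B3LYP-D3(BJ)/def2-SVP in the gas phase lowers the barrier, counted from the reactant at its lowest located minimum, by 1.7 kcal/mol. The treatment of the low modes is the next choice, and it brings a barrier of 18.2 kcal/mol above the reactant at its lowest located minimum, in free energy (low modes after Grimme, 1 atm) at ωB97M-V/def2-TZVP//B3LYP-D3(BJ)/def2-SVP in the gas phase. The standard state is the final choice, and here the step has a barrier of 18.2 kcal/mol above the reactant at its lowest located minimum, in free energy (low modes after Grimme, 1 M) at ωB97M-V/def2-TZVP//B3LYP-D3(BJ)/def2-SVP in the gas phase. Beside it stands a barrier of 18.1 kcal/mol above the reactant at its lowest located minimum, in free energy (harmonic, 1 M) at ωB97M-V/def2-TZVP//B3LYP-D3(BJ)/def2-SVP in the gas phase.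

The starting point is the remaining question. The path has a minimum of its own at its beginning. The step also has a barrier of 17.7 kcal/mol above the minimum at the reactant end of the path, in electronic energy at ωB97M-V/def2-TZVP//B3LYP-D3(BJ)/def2-SVP in the gas phase.

Where does the step lead? It leads to `[CH2:2]=[C:9]=[C:4](C)[O:7][N:8](C)c1ccc(C#N)cc1`, in which O7 is bonded to both C4 and N8. The step has a reaction energy of -21.0 kcal/mol between the minima at the two ends of the path, in electronic energy at ωB97M-V/def2-TZVP//B3LYP-D3(BJ)/def2-SVP in the gas phase. The path shows a reaction energy of -27.9 kcal/mol between the minima at the two ends of the path, in electronic energy at B3LYP-D3(BJ)/def2-SVP in the gas phase.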